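Two bonds are at stake in `C/[C:1]([CH3:2])=[C:4](\C(F)F)[CH:7]=[O:6]>>C[C:1](=[CH2:2])/[C:4](C(F)F)=[CH:7]\[OH:6]`: H2-O6 forms and H2-C2 breaks. H2 starts on C2, one of the two methyl carbons on C1. It ends on O6, the carbonyl oxygen. I walk the chain between those two atoms: C2, C1, C4, C7, O6. That makes five atoms, with H2 passing from one end to the other. The drawn bonds along the chain have to change as well. C2-C1 rises to a double bond. C1-C4 drops to a single bond. C4-C7 rises to a double bond. C7-O6 drops to a single bond. The difluoromethyl group stays on C4, and the second methyl group stays on C1.

The step drawn here, read from left to right, is a [1,5] sigmatropic shift of hydrogen from a methyl group, cis to the carbonyl group, to the oxygen of an enone or enal, giving a dienol.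

Now I need the path between these two structures. The saddle point and the minima on both sides were optimised at B3LYP-D3(BJ)/def2-SVP in the gas phase. Every other level is a single point on those geometries. What does each of those levels do to the barrier? How high is the barrier at each one? And how large is the reaction energy at each? Unless the sentence names something else, read every energy as electronic energy at B3LYP-D3(BJ)/def2-SVP in the gas phase and every barrier as measured from the reactant at its lowest located minimum.

I take the shifts first. One level changes the basis set alone. Set against B3LYP-D3(BJ)/def2-SVP, B3LYP-D3(BJ)/6-31G(d)//B3LYP-D3(BJ)/def2-SVP raises the barrier, counted from the reactant at its lowest located minimum, by 3.5 kcal/mol; both barriers are in electronic energy in the gas phase. The next level keeps that basis set and brings in a second functional. Set against B3LYP-D3(BJ)/def2-SVP, M06-2X/6-31G(d)//B3LYP-D3(BJ)/def2-SVP raises the barrier, counted from the reactant at its lowest located minimum, by 4.9 kcal/mol; both barriers are in electronic energy in the gas phase. The last one has the basis set of the geometry's own level and a third functional. Set against B3LYP-D3(BJ)/def2-SVP, PBE0-D3(BJ)/def2-SVP//B3LYP-D3(BJ)/def2-SVP lowers the barrier, counted from the reactant at its lowest located minimum, by 1.6 kcal/mol; both barriers are in electronic energy in the gas phase.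

Now I write down the barriers themselves, with the geometry's own level at the head and the others in the same order. On the geometries optimised at B3LYP-D3(BJ)/def2-SVP, the saddle point's and those of the minima on both sides, the barrier in electronic energy above the reactant at its lowest located minimum in the gas phase comes to 26.7 kcal/mol at B3LYP-D3(BJ)/def2-SVP, 30.2 kcal/mol at B3LYP-D3(BJ)/6-31G(d), 31.6 kcal/mol at M06-2X/6-31G(d) and 25.1 kcal/mol at PBE0-D3(BJ)/def2-SVP.

The reaction energy is still open, and I keep the same order of levels. I start with a reaction energy of 9.6 kcal/mol in electronic energy between the reactant and the product, each at its lowest located minimum at B3LYP-D3(BJ)/def2-SVP in the gas phase. Next comes a reaction energy of 13.3 kcal/mol in electronic energy between the reactant and the product, each at its lowest located minimum at B3LYP-D3(BJ)/6-31G(d)//B3LYP-D3(BJ)/def2-SVP in the gas phase. Then I have a reaction energy of 10.8 kcal/mol in electronic energy between the reactant and the product, each at its lowest located minimum at M06-2X/6-31G(d)//B3LYP-D3(BJ)/def2-SVP in the gas phase. Last stands a reaction energy of 9.0 kcal/mol in electronic energy between the reactant and the product, each at its lowest located minimum at PBE0-D3(BJ)/def2-SVP//B3LYP-D3(BJ)/def2-SVP in the gas phase.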